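What the forecaster could see were the drawn structures, the list of bonds that change, and the question asked of it; what it could not see was any number of the calculation. The two reactants are `N=[CH2:7]` and `[H]/[N:6]=[C:4](/C)[CH:8](C)C`, and the products are `[H]/N=[CH:7]\[NH:6][C:4](C)=[C:8](C)C` and `[H][H]`. Read off the drawings, N6-C7 forms and H8-H7 forms, while C7-H7 breaks and C8-H8 breaks. In the reactant C4-N6 is drawn double and C8-C4 single; in the product the drawing is the other way round. The reacting atoms form a ring of six atoms at the transition state.

The forecaster reasoned that giving up dihydrogen from two carbon-hydrogen bonds should be very costly. It reasoned that two strong bonds would be stretched at once, and that the new bond between the hydrogens would give back its stabilisation only late. The forecaster thought that the two methyl groups on C8 might help by supporting the developing double bond. From this weighing the barrier was expected to be very large.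

On the geometry, the forecaster argued that H7 could become hydridic only once nitrogen had added to C7. The bond N6-C7 was therefore expected to be largely made at the saddle point, at a length close to that of an ordinary single bond. The forecaster pictured C4-N6 taking on iminium character, and it reasoned that this would make H8 protic. The bond C8-H8 should then be markedly stretched. The forecaster concluded that a saddle point with these features would resemble the product side, and it expected a late transition state.

The saddle point and the energies are the RGD1 data set's: electronic energies at B3LYP-D3/TZVP in the gas phase, each side as the set optimised it, each molecule on its own. The set assigned the saddle point to this reaction with a trained classifier and reports no path followed from it at a DFT level. Bond orders (Wiberg, IAO basis) and IAO charges are ours, at B3LYP-D3(BJ)/def2-SVP on the set's geometries.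

The geometry comes before the energies. For the new nitrogen-carbon bond the optimised saddle point has N6-C7 at 1.73 Å at the transition state. On this distance, the forecast of 1.50 Å for N6-C7 came out 0.23 Å too short. The bond order that goes with it is reported as an N6-C7 bond order of 0.64.

The tertiary carbon-hydrogen bond is the next to ask about. The calculation places C8-H8 at 1.48 Å. The forecast of 1.50 Å for C8-H8 came out 0.02 Å too long, which counts as a hit. The other two bonds of the ring to hydrogen can be set beside it: the same structure shows C7-H7 at 1.40 Å and H8-H7 at 1.03 Å. The two bonds of the ketimine backbone come out alike in bond order, with a C4-N6 bond order of 1.35 and a C8-C4 bond order of 1.35.

How far has each bond come between the reactant picture and the product picture? In shares of the change in bond order, N6-C7 has made 56% of its change in bond order at the transition state, and C8-H8 has made 56% of its change in bond order. For the remaining pair, C7-H7 has made 47% of its change in bond order, and H8-H7 has made 39% of its change in bond order. The summary figure is this: on average the four forming and breaking bonds stand at 49% of their change in bond order. As to the position of the saddle point, the blind forecast that the transition state would be late does not hold: the saddle point is central.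

The energies remain. The two sides of the reaction differ by a reaction energy that comes to 6.1 kcal/mol. For the back reaction, in which dihydrogen adds to the amidine product, the data set has a reverse barrier above the separate products that comes to 64.8 kcal/mol. In the forward direction the computed result is a barrier above the separate reactants that comes to 70.9 kcal/mol. Set against that figure, the blind forecast of 80.0 kcal/mol for the barrier came out 9.1 kcal/mol too high.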